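`CC(C)(C)C[C@@:3]1([Cl:6])[N:2]=[N:8]1>>CC(C)(C)C[C:3][Cl:6].[N:2]#[N:8]`

`FC(F)(F)OC[C@@:3]1([Cl:6])[N:2]=[N:8]1>>FC(F)(F)OC[C:3][Cl:6].[N:2]#[N:8]`

Each of the two reactions drawn here, read from left to right, is a loss of dinitrogen from a diazirine to a carbene.

The tert-butyl member and the trifluoromethoxy member share a three-membered diazirine ring of one carbon and two nitrogen atoms, with a double bond between the nitrogens. In the labelled drawings the ring carbon is C3 and the nitrogens are N2 and N8. C3 carries two further substituents: the chlorine atom Cl6 and a methylene carbon. In each reaction two bonds break, C3-N2 and C3-N8, and the ring is gone. N2 and N8 stay bonded to each other: the N2-N8 bond, drawn double in the ring, is drawn triple in the dinitrogen that leaves. The other product is a chlorocarbene, in which C3 has two bonds, one to Cl6 and one to the methylene carbon. That methylene carbon stands next to C3, and no bond to it is drawn as changing. It carries the one group that differs. In the tert-butyl member this is a carbon bearing three methyl groups; in the trifluoromethoxy member it is an oxygen bonded to a carbon bearing three fluorine atoms. The group thus sits further off, separated from C3 by the methylene carbon.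

The numbers compared are barriers at B3LYP-D3(BJ)/def2-SVP in the gas phase; for either member a barrier is the height above the reactant at its lowest located minimum; two barriers that lie 1.0 kcal/mol or less apart count as too close to call; both kinds of energy rest on the geometries computed at B3LYP-D3(BJ)/def2-SVP, and the harmonic frequencies are computed there too; a free energy here means 298.15 K and an ideal gas at 1 atm for every molecule.

The barriers in electronic energy are 35.2 kcal/mol for the tert-butyl member and 31.8 kcal/mol for the trifluoromethoxy member: the trifluoromethoxy member has the lower one, by 3.4 kcal/mol.

The tert-butyl member comes to a barrier of 32.4 kcal/mol in free energy, the trifluoromethoxy member to one of 30.1 kcal/mol: the two lie 2.3 kcal/mol apart, and the trifluoromethoxy member has the lower barrier.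

Between electronic energy and free energy the two barriers move by -2.8 kcal/mol (the tert-butyl member) and -1.7 kcal/mol (the trifluoromethoxy member); the trifluoromethoxy member's barrier less the tert-butyl member's makes a gap of -3.4 kcal/mol before the change and of -2.3 kcal/mol after, a move of 1.1 kcal/mol.

For the 102 pairs counted in this class, which 78 reactions make up, a barrier's move has a median size of 2.3 kcal/mol, a gap's move one of 0.5 kcal/mol, and eight of ten gaps move by no more than 1.2 kcal/mol; counted over the 60 pairs whose gap is called in electronic energy: the same order in free energy in 50, the other order in none, too close to call in 10; this pair is among those counted.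

Turning to a further pair of the class, carry the gap over from electronic energy to free energy unchanged and allow 1.2 kcal/mol, which covers eight cases of ten; a barrier by itself moves by 2.3 kcal/mol in the median, at least twice as far as a gap (0.5 kcal/mol); the 1.2 kcal/mol comes from the spread of the gaps' moves and holds nothing of the error of the harmonic treatment.

Worked on this pair: a move of 1.1 kcal/mol, within the 1.2 kcal/mol that eight of ten keep; and the order stands: the lower barrier is the trifluoromethoxy member's in electronic energy and in free energy.

How often such an estimate holds was counted on some computed cases of the class; for further cases it may hold less often.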